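A: Start with the groups on the reacting atoms in `CC[C:2](=[O:9])/[CH:3]=[C:6](/C)[O:5][C:1](=O)c1ccccc1F>>CC/[C:2]([O:9][C:1](=O)c1ccccc1F)=[CH:3]/[C:6](C)=[O:5]`. On the left, C2 carries an ethyl group and a double bond to O9, C3 is an alkene carbon with one hydrogen, and C6 carries a methyl group and O5.

B: What hangs on O5?

A: The acyl carbon C1, with its own carbonyl oxygen and a benzene ring that bears fluorine at the position next to the attachment. O5 is thus an ester oxygen on a double bond, and O9 is a ketone oxygen at the other end of the same chain.

B: How long is that chain?

A: Five atoms: O9, C2, C3, C6, O5. The acyl carbon is bonded to one end of it on the left, and to the other end on the right.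

B: So which bonds must change?

A: O9-C1 forms and O5-C1 breaks, in the same step.

B: And along the chain?

A: C2-C3 rises to a double bond and C3-C6 drops to a single bond. O9-C2 drops to a single bond and C6-O5 rises to a double bond. The ketone on the ethyl side becomes an enol ester, and the enol ester on the methyl side becomes a ketone.

B: Does any hydrogen change place?

A: None does. C3 carries its one hydrogen on both sides, and the ethyl group, the methyl group and the fluorinated ring stay as they are, each on its own atom.

B: How high is the step?

A: Each number in a solvent rests on single points at the gas-phase geometries, in electronic energy at B3LYP-D3(BJ)/def2-SVP, and is set against the gas phase; the barrier is counted from the minimum at the reactant end of the path; up to 0.5 kcal/mol counts as about the same.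

B: The calculation gives the passage of C1 from O5 to O9 a barrier of 12.9 kcal/mol in the gas phase.

A: The conductor-like model raises the barrier by 0.1 kcal/mol in acetonitrile and leaves it unchanged to the tenth of a kcal/mol in toluene: both count as about the same as in the gas phase.

B: SMD lowers the barrier by 0.2 kcal/mol in acetonitrile and lowers it by 0.2 kcal/mol in toluene: both count as about the same as in the gas phase.

A: The conductor-like model and SMD lie within 0.5 kcal/mol of each other in the barrier, for each solvent.

B: The charges are IAO charges.

A: The labelled atoms are the acyl carbon C1, the two oxygens O5 and O9, and the chain carbons C2, C3 and C6; at them O9-C1 forms, O5-C1 breaks, C2-C3 and C6-O5 rise to double bonds, and O9-C2 and C3-C6 drop to single bonds.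

B: Signs aside, the labelled atoms bear about as much charge at the transition state as at the reactant end of the path.

A: In every 100 steps computed alike whose labelled atoms bear about as much charge, signs aside, at the transition state, acetonitrile in the conductor-like model lowers the barrier in 46, raises it in 18 and leaves it about the same in 36: this step belongs to the 36 with about the same barrier; in SMD acetonitrile leaves this step's barrier about the same.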